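We look at the groups around the reacting atoms in `O=C1CC[N+:6](=[CH2:5])[N-:2]1`. The methylene end C5 sits on the positively charged nitrogen N6, and the negatively charged nitrogen N2 sits next to the ring carbonyl carbon. Now the alkyne, `Clc1ccccc1C[C:4]#[CH:3]`. Its end carbon C3 carries only a hydrogen, while C4 carries a methylene group that leads on to a benzene ring with a chlorine beside the point of attachment.

Each end of the ring molecule can meet either end of the alkyne, and that gives us a fork. One branch is the substituted carbon at nitrogen path, `O=C1CC[N+:6](=[CH2:5])[N-:2]1.Clc1ccccc1C[C:4]#[CH:3]>>O=C1CC[N:6]2[CH2:5][CH:3]=[C:4](Cc3ccccc3Cl)[N:2]12`, where C5-C3 and N2-C4 form. The other is the substituted carbon at carbon path, `O=C1CC[N+:6](=[CH2:5])[N-:2]1.Clc1ccccc1C[C:4]#[CH:3]>>O=C1CC[N:6]2[CH2:5][C:4](Cc3ccccc3Cl)=[CH:3][N:2]12`, where C5-C4 and N2-C3 form. Either way the new ring runs through C5, N6, N2, C3 and C4. The same two atoms, C5 and N6, end up joined by a single bond on both branches, and the triple bond of the alkyne becomes a double bond.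

What should we look for from the structures alone? The forecaster reasoned that the arm on C4 would perturb the alkyne only weakly. It mistook C5 for the ring molecule's nucleophilic end, which in an azomethine imine like this one is the nitrogen N2. The forecaster thought that C3 would carry the larger frontier-orbital coefficient. From those premises, the forecaster argued that joining C5 to C3 would be the better-matched pairing. The forecaster thought that a carbon-carbon bond forming at the bare end would stay clear of the arm. The forecaster expected that the substituted carbon at nitrogen path would have the lower barrier, and it expected a definite gap between the two.

Before any energy, we fix the setting, unless another is named: electronic energy, ωB97M-V/def2-TZVP//B3LYP-D3(BJ)/def2-SVP, the gas phase, with a barrier measured from the separated molecules. The blind forecast that the substituted carbon at nitrogen path would have the lower barrier holds: the barrier in electronic energy above the separated molecules at ωB97M-V/def2-TZVP//B3LYP-D3(BJ)/def2-SVP in the gas phase on the substituted carbon at nitrogen path, 6.8 kcal/mol, is lower than that on the substituted carbon at carbon path, 9.9 kcal/mol. On the size of the separation, the blind forecast of 2.5 kcal/mol for the gap by which the substituted carbon at nitrogen path would lie below the other, both barriers taken in electronic energy above the separated molecules at ωB97M-V/def2-TZVP//B3LYP-D3(BJ)/def2-SVP in the gas phase, came out 0.6 kcal/mol too small, which counts as a hit. The barrier in electronic energy above the separated molecules at ωB97M-V/def2-TZVP//B3LYP-D3(BJ)/def2-SVP in the gas phase of the substituted carbon at carbon path lies 3.1 kcal/mol above that of the substituted carbon at nitrogen path. The substituted carbon at nitrogen path is favoured over the substituted carbon at carbon path, of the paths computed.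

Now we walk along each path to its saddle point, and we need one more convention for that: the bond orders are of Wiberg's kind, in the IAO basis and the charges are IAO charges, at B3LYP-D3(BJ)/def2-SVP. The transition state is early in both paths. How far have the new bonds come by then? C5-C3 has made 35% of its change in bond order at the transition state of the substituted carbon at nitrogen path, and N2-C4 has made 18% of its change in bond order. C5-C3 is further along than N2-C4 at the transition state of the substituted carbon at nitrogen path. We turn to the other pair of new bonds. C5-C4 has made 33% of its change in bond order at the transition state of the substituted carbon at carbon path, and N2-C3 has made 26% of its change in bond order.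

What about the charges at these saddle points? We go atom by atom and set the two paths side by side. At the methylene end, the charge on C5 at the transition state of the substituted carbon at nitrogen path, -0.15 e, and that at the transition state of the substituted carbon at carbon path, -0.17 e, are about the same. At the nitrogen beside the carbonyl, the charge on N2 at the transition state of the substituted carbon at carbon path, -0.29 e, is more positive than that at the transition state of the substituted carbon at nitrogen path, -0.32 e. The alkyne carbons show -0.27 e on C3 at the transition state of the substituted carbon at nitrogen path and 0.03 e on C4. On the other path we find -0.18 e on C3 at the transition state of the substituted carbon at carbon path and -0.08 e on C4.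

Now for the other end of each path, the two products. The reaction energy in electronic energy between the separate, relaxed molecules of the two sides at ωB97M-V/def2-TZVP//B3LYP-D3(BJ)/def2-SVP in the gas phase on the substituted carbon at nitrogen path, -61.7 kcal/mol, is lower than that on the substituted carbon at carbon path, -58.9 kcal/mol. We end on one further comparison of the barriers. The barrier in electronic energy above the separated molecules at B3LYP-D3(BJ)/def2-SVP in the gas phase on the substituted carbon at carbon path, 4.9 kcal/mol, is higher than that on the substituted carbon at nitrogen path, 0.8 kcal/mol.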